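`N[CH2:6][C-:4]=[NH2+:7]>>N/[CH:6]=[CH:4]\[NH2:7]` is the first reaction and `O=[C:1]=[N:12][C:10](O)=[CH2:5]>>O=[C:1]1[N:12]=[C:10](O)[CH2:5]1` is the second reaction. Which has the higher barrier, the hydrogen shift between two neighbouring carbons or the closure of the alkenyl isocyanate to a ring of four, and how does the gap between them in electronic energy compare with the gap in free energy?

I start with the first reaction. Its reactant is `N[CH2:6][C-:4]=[NH2+:7]`. I read the drawing atom by atom. An amino group with no label sits on C6. C6 is a saturated carbon with two hydrogens, and one of them is H6. Next to C6 comes C4. C4 bears a formal negative charge and has no hydrogen of its own. C4 is drawn with a double bond to N7. N7 carries two hydrogens and a formal positive charge. The two charges cancel, and the molecule is neutral overall. It is an open chain of four heavy atoms: nitrogen, carbon, carbon, nitrogen. I count its bonds to hydrogen. Two on the unlabelled amino group, two on C6, two on N7. Six.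

Now what changes here. H6 leaves C6 and lands on C4. C6-H6 breaks. C4-H6 forms. The two carbons are direct neighbours, and the hydrogen moves across the bond that joins them. At the saddle point three of the four named atoms form a ring, and a bond that changes lies outside it. The skeleton goes along. C4-C6 rises to a double bond. N7-C4 drops to a single bond. I write down the product: `N/[CH:6]=[CH:4]\[NH2:7]`. Both formal charges are gone. N7 is now a plain amino group. C4 has a hydrogen, which it did not have at the start. C6 keeps one hydrogen. What I hold at the end is a carbon-carbon double bond with an amino group on each carbon. The chain is still a chain.

I turn to the second reaction. Its reactant is `O=[C:1]=[N:12][C:10](O)=[CH2:5]`. I see an isocyanate group: an unlabelled oxygen double-bonded to C1, and C1 double-bonded to N12. N12 is tied by a single bond to C10. C10 bears a hydroxyl group and a double bond to C5. C5 is a terminal methylene end. The drawing has no formal charges and no ring. I count the bonds to hydrogen again. Two on C5, one on the hydroxyl oxygen. Three.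

What changes in it? The two ends of the labelled chain, C5 and C1, meet. C5-C1 forms. I find one new bond and no bond that breaks. The double bonds move round. C10-C5 drops to a single bond. C10-N12 rises to a double bond. N12-C1 drops to a single bond. The carbonyl oxygen on C1 is drawn double-bonded on both sides of the arrow. The product is `O=[C:1]1[N:12]=[C:10](O)[CH2:5]1`. The ring as drawn has four members: C1, N12, C10 and C5. The carbonyl oxygen and the hydroxyl group hang outside it. C5 still has both its hydrogens, and the hydroxyl group keeps its own. No hydrogen has moved.

I put the two drawings side by side. Alike: each molecule is small, each holds nitrogen, each rearranges within itself, each makes one new bond, and in each the double bonds end up in new places. Unlike: the first reaction begins with two formal charges and ends with none, while the second reaction shows none anywhere. The first reaction breaks a bond, the second reaction does not. The first reaction goes from chain to chain, the second reaction goes from chain to ring. Oxygen appears in the second reaction alone. The atom that travels in the first reaction is a hydrogen, and in the second reaction two carbon ends join. I note several differences, not one. Read off the drawings, in the first reaction a hydrogen is among the atoms whose bonds form or break, in the second reaction none is; both start from one molecule and end as one.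

Each barrier is counted from the minimum at the reactant end of the path; all stand at ωB97M-V/def2-TZVP on geometries from B3LYP-D3(BJ)/def2-SVP in the gas phase. Temperature 298.15 K; zero-point and thermal terms from a frequency calculation at B3LYP-D3(BJ)/def2-SVP. The barrier of the first reaction, kind by kind, in kcal/mol: 25.1 (electronic energy), 22.4 (with zero-point energy), 22.2 (enthalpy), 22.6 (free energy, harmonic, 1 atm), 22.6 (free energy, low modes after Grimme, 1 M). The barrier of the second reaction, kind by kind, in kcal/mol: 29.7 (electronic energy), 29.3 (with zero-point energy), 28.6 (enthalpy), 30.4 (free energy, harmonic, 1 atm), 30.2 (free energy, low modes after Grimme, 1 M). Moving the standard state from 1 atm to 1 M leaves both free-energy barriers as they are: in each reaction one species goes in and one saddle point comes out. What is left of the last step once the standard state is set aside, 0.0 in the first reaction and -0.2 kcal/mol in the second, is the low modes' treatment after Grimme.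

For the hydrogen shift and the ring closure side by side, in electronic energy the second reaction's barrier is the higher by 4.6 kcal/mol, in free energy (low modes after Grimme, 1 M) by 7.6 kcal/mol: the gap has grown by 3.0 kcal/mol. Going on with the shift and the closure, adding zero-point energy moves the first reaction's barrier by -2.7 and the second reaction's by -0.4 kcal/mol: the first reaction's step is the lower by 2.3 kcal/mol. Counting bonds to hydrogen as I did on the drawings, the first reaction has six modes above 2,500 cm-1 in the reactant and five at the saddle point; the second has three and three; in both the first count equals the number of bonds to hydrogen atoms; in the first reaction one bond to hydrogen breaks, C6-H6, and one such mode is missing at the saddle point; in the second reaction none breaks and none is missing. Sorted into the hydrogen stretches and the rest, the first reaction's zero-point step has -3.7 from the modes above 2,500 cm-1 and +1.0 kcal/mol from all other modes together, the second's -0.3 and -0.1 kcal/mol: the part of the modes above 2,500 cm-1 is the lower in the first reaction, by 3.4 kcal/mol. My pair is a hydrogen shift and a closure among carbon and nitrogen atoms; in this pair, as in 79 of 100 of its kind, the lower zero-point step is that of the reaction with a hydrogen among the atoms whose bonds form or break. The modes above 2,500 cm-1 are the stretches of the bonds to hydrogen; in the first reaction the one such bond that breaks has no stretch of that kind at the saddle point: it has become the motion over the barrier, which carries no zero-point energy: so the first reaction's barrier with zero-point energy falls. As for my hydrogen shift between neighbouring carbons, among the 830 reactions from one molecule, where a hydrogen goes from carbon to carbon, the zero-point step has a median of -3.7 and its first and last tenth at -5.2 and -2.7 kcal/mol: the first reaction's, -2.7 kcal/mol, lies just at the last of these two tenths. For my isocyanate closing onto its own methylene end, -0.4 kcal/mol is the second reaction's zero-point step; the 2,894 reactions from one molecule with no hydrogen among the atoms whose bonds form or break, whose changing bonds close a ring of four, have a median of -1.9, with the first tenth at -3.3 and the last at -0.8 kcal/mol: it lies above the last.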